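`Br[c:7]1o[cH:4][cH:1][cH:2]1.C1COC([CH:3]=[O:8])O1`

Swap the group on C3 of the aldehyde partner: what happens to the barrier, and which of the two new bonds looks different at the transition state? The reaction, drawn for the 1,3-dioxolan-2-yl member: `Br[c:7]1o[cH:4][cH:1][cH:2]1.C1COC([CH:3]=[O:8])O1>>Br[C@@:7]12O[C@@H:4]([CH:1]=[CH:2]1)[O:8][C@H:3]2C1OCCO1`. The ring partner is `Br[c:7]1[cH:2][cH:1][cH:4]o1`, with bromine on C7, and C7 and C4 are the two ring carbons next to the ring oxygen. The aldehyde is `[O:8]=[CH:3]C1OCCO1` here; in the 2-chlorophenyl member it is `[O:8]=[CH:3]c1ccccc1Cl`. Reading the drawing: C7-C3 forms, C4-O8 forms, C3-O8 drops to a single bond, and C2-C1 rises to a double bond. The group that changes sits directly on C3, an atom that gains a bond in this step, and O8 is its neighbour. The two reactions differ in that group and in nothing else.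

Open questions for later me: does the barrier move at all, and does the change show up at C3 alone or at the other forming bond too?

Energies now. For these notes, unless the sentence names something else, read every energy as electronic energy at ωB97M-V/def2-TZVP on geometries from B3LYP-D3(BJ)/def2-SVP in the gas phase and every barrier as measured from the separated molecules. Going from the 2-chlorophenyl member to the 1,3-dioxolan-2-yl member lowers the barrier in electronic energy above the separated molecules at ωB97M-V/def2-TZVP//B3LYP-D3(BJ)/def2-SVP in the gas phase by 3.3 kcal/mol, from 23.6 kcal/mol to 20.3 kcal/mol.

Now each transition state, one bond at a time. The group stands on C3. How long is C7-C3 in each member? C7-C3 at the transition state of the 1,3-dioxolan-2-yl member, 1.88 Å, is shorter than that bond at the transition state of the 2-chlorophenyl member, 1.97 Å. Then the other forming bond, where O8 meets C4: how long is that one? C4-O8 at the transition state of the 2-chlorophenyl member, 1.88 Å, is shorter than that bond at the transition state of the 1,3-dioxolan-2-yl member, 2.01 Å.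

Now the bond orders, with a note on the term: by bond order is meant the Wiberg bond order in the IAO basis, at B3LYP-D3(BJ)/def2-SVP. Taking the two forming bonds as a pair, how much of their change is done? The mean share of their change in bond order that the two forming bonds have made at the transition state of the 2-chlorophenyl member, 53%, and that at the transition state of the 1,3-dioxolan-2-yl member, 51%, are about the same. Inside the 1,3-dioxolan-2-yl member, which bond has come further? C7-C3 is further along than C4-O8 at the transition state of the 1,3-dioxolan-2-yl member. How evenly do the two bonds change in each member? The synchronicity at the transition state of the 1,3-dioxolan-2-yl member, 0.79, is smaller than that at the transition state of the 2-chlorophenyl member, 0.93. And where on the path does the saddle point stand? The transition state is central in both members.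

Where does each step end? The reaction energy in electronic energy between the separate, relaxed molecules of the two sides at ωB97M-V/def2-TZVP//B3LYP-D3(BJ)/def2-SVP in the gas phase for the 1,3-dioxolan-2-yl member, -4.0 kcal/mol, is lower than that for the 2-chlorophenyl member, 1.2 kcal/mol. Back at the barriers, the barrier in electronic energy above the separated molecules at B3LYP-D3(BJ)/def2-SVP in the gas phase for the 2-chlorophenyl member, 22.8 kcal/mol, is higher than that for the 1,3-dioxolan-2-yl member, 18.1 kcal/mol.

And the C4-O8 distance at the transition state, does it go along with the barrier?

In this pair the lower barrier in electronic energy above the separated molecules at ωB97M-V/def2-TZVP//B3LYP-D3(BJ)/def2-SVP in the gas phase goes with the longer C4-O8 distance at the transition state.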